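The groups at the reacting atoms can be read off the drawn reaction, `[CH:5]#[N+:7][NH-:4].COC(=O)[CH:6]=[CH2:3]>>COC(=O)[C@@H:6]1[NH:4][N:7]=[CH:5][CH2:3]1`. The step drawn here, read from left to right, is a 1,3-dipolar cycloaddition of a nitrile imine to an alkene. The nitrile imine, `[CH:5]#[N+:7][NH-:4]`, carries no substituent beyond hydrogen: C5 bears one hydrogen, N4 bears one hydrogen, and N7 bears none. C5 is joined by a triple bond to N7, which carries a formal positive charge, and N7 is joined by a single bond to N4, which carries a formal negative charge. The alkene, `COC(=O)[CH:6]=[CH2:3]`, is methyl acrylate: C3 is a methylene end, while C6 bears one hydrogen and the ester group, whose carbonyl carbon is joined directly to C6. Of the five reacting atoms, C6 alone bears a group other than hydrogen. The ester group takes no part in the bond changes and is drawn the same on both sides. Neither partner holds a ring as drawn. The new bonds are C5-C3, between the carbon end of the nitrile imine and the methylene end of the alkene, and N4-C6, between the nitrogen end and the carbon that holds the ester group. C3-C6 drops to a single bond, and the triple bond C5-N7 becomes a double bond. The product, `COC(=O)[C@@H:6]1[NH:4][N:7]=[CH:5][CH2:3]1`, is new in its five-membered ring, to which the nitrile imine supplies C5, N7 and N4, and the alkene supplies C3 and C6. C6 is now a stereocentre, drawn in one configuration, and N4 is a neutral ring nitrogen that keeps its hydrogen. At the saddle point the reacting atoms form a ring of five atoms, and the ester carbonyl group is s-cis to the reacting C3-C6 double bond. Barriers from the complex of the two partners, in electronic energy, in the gas phase, on geometries optimised at B3LYP-D3(BJ)/def2-SVP. At B3LYP-D3(BJ)/def2-SVP the saddle point lies 0.3 kcal/mol below the separated molecules and above the complex to which they first bind, 7.0 kcal/mol below them: the barriers here count from that complex. One caution: in a basis of this size each partner borrows the other's basis functions once the two are close, which lowers the complex and the transition state by a few kcal/mol against the separated molecules (basis-set superposition). This step's barrier reads 6.7 kcal/mol at B3LYP-D3(BJ)/def2-SVP and 7.4 kcal/mol at ωB97M-V/def2-TZVP, a move by +0.7 kcal/mol. Over 285 steps of the class, computed alike, that change has a median of +1.8 kcal/mol; its middle eight tenths run from +0.5 kcal/mol to +3.1 kcal/mol: this step lies inside that span. A next step of this class computed alike: its barrier at B3LYP-D3(BJ)/def2-SVP plus the class's median, give or take 1.3 kcal/mol, is what to expect at ωB97M-V/def2-TZVP: it held in eight of ten or more of these steps. For this step the sum is 8.5 kcal/mol and the barrier at ωB97M-V/def2-TZVP 7.4 kcal/mol: 1.1 kcal/mol apart, within the allowance; without the median added the miss is 0.7 kcal/mol; this step is one of the 285 steps counted.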